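Two bonds are at issue in `c1c([c:8](c(C)cc1-c1[nH]c2ccc(OC)cc2c1C)[O-:9])C.[CH3:2][Br:1]>>COc1cc2c(cc1)[nH]c(c2C)-c1cc([c:8]([O:9][CH3:2])c(c1)C)C.[Br-:1]`: O9-C2 forms and C2-Br1 breaks. The change drawn is a displacement of halide from an alkyl halide by an aryloxide. In the reactants O9 is bonded to C8, a ring carbon with a methyl-bearing ring carbon on each side, and it carries the formal negative charge. C2 is the methyl carbon of the bromomethane, bonded to Br1. In the products O9 is bonded to both C8 and C2, and the negative charge stands on Br1, now a bromide ion. The methoxy group and the fused ring system of the substrate are drawn the same on both sides.

One saddle point separates these two pictures, yet its barrier can be quoted as several numbers. How high is it in the plainest kind of energy? What does the number become in another kind of energy, and what does it become when the count begins somewhere else?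

Values are gas-phase electronic energy, measured from the separate molecules, except where stated. The source of both geometries and energies is a neural network potential, OrbMol v2. For this saddle point the computation finds a barrier of 3.8 kcal/mol in electronic energy above the separated molecules. The barrier is that of one initial conformer.

Electronic energy is the bare kind, and the next question concerns free energy. The treatment of low modes after Grimme gives each vibration an entropy between that of a harmonic oscillator and that of a free rotor, the softer vibrations lying closer to the rotor, while zero-point energy and enthalpy stay harmonic. In free energy the computed step has a barrier of 14.8 kcal/mol in free energy (Grimme's treatment of low modes, at 298 K and 1 atm) above the separate molecules. Put as a shift, on the scale of free energy, the barrier from the separated molecules is 11.0 kcal/mol above its value in electronic energy.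

And where does the count begin? Does the answer change if the substrate and the bromomethane are taken as the pair that they form on the reactant side, and the count begins there? In this second count this step has a barrier of 13.2 kcal/mol in electronic energy above the complex of both partners. Set beside the earlier figure, counting from the complex of both partners instead of the separated molecules adds 9.4 kcal/mol to the electronic barrier. The free-energy counterpart is a barrier of 13.7 kcal/mol in free energy above the complex of both partners. The potential aims to copy ωB97M-V with def2-TZVPD.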